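Look first at what sits on the reacting atoms. In the nitrile sulfide `CCC[C:3]#[N+:7][S-:2]`, C3 carries a propyl chain and is bonded to N7, and N7 carries S2, a bare sulfur with nothing else on it. The formal charges stand on N7, positive, and on S2, negative. In the alkene `N#CC[CH:1]=[CH2:5]`, C1 and C5 are joined by the double bond. C1 carries a cyanomethyl group, and C5 is a terminal methylene end with no substituent. So each molecule has two unlike ends. What can you do with two unlike ends? You can join them in two ways.

One path, the substituted carbon at carbon path, forms C3-C1 and S2-C5, as you see here: `CCC[C:3]#[N+:7][S-:2].N#CC[CH:1]=[CH2:5]>>CCC[C:3]1=[N:7][S:2][CH2:5][C@H:1]1CC#N`. Its product is `CCC[C:3]1=[N:7][S:2][CH2:5][C@H:1]1CC#N`, with the cyanomethyl group on the ring carbon next to C3. The other path, the substituted carbon at sulfur path, forms C3-C5 and S2-C1: `CCC[C:3]#[N+:7][S-:2].N#CC[CH:1]=[CH2:5]>>CCC[C:3]1=[N:7][S:2][C@H:1](CC#N)[CH2:5]1`. Its product is `CCC[C:3]1=[N:7][S:2][C@H:1](CC#N)[CH2:5]1`, with the cyanomethyl group on the ring carbon bonded to sulfur. On both paths C1-C5 drops to a single bond, and C3-N7 drops from a triple to a double bond. Each product holds a ring of five atoms.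

With only these drawings in front of you, which way round would you lay the alkene? The forecaster reasoned that C3 would be the more electrophilic end of the nitrile sulfide. It reasoned that C5 would keep the larger coefficient in the occupied orbital of the alkene and would pair better with C3. The forecaster thought that the cyanomethyl group would push only weakly on the coefficients, and that its push would point the same way. The forecaster argued that C1 would be poorly placed next to the propyl chain on C3. It reasoned that the long, flexible carbon-sulfur bond would tolerate a neighbour easily. The forecaster expected that the substituted carbon at sulfur path would have the lower barrier. The forecaster judged that the preference would be clear but not large.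

Time for the calculation. Barriers are counted from the separated molecules; unless something else is named they are given in electronic energy, in the gas phase, at ωB97M-V/def2-TZVP//B3LYP-D3(BJ)/def2-SVP. On the order of the two barriers, the blind forecast that the substituted carbon at sulfur path would have the lower barrier holds: the barrier in electronic energy above the separated molecules at ωB97M-V/def2-TZVP//B3LYP-D3(BJ)/def2-SVP in the gas phase on the substituted carbon at sulfur path, 7.4 kcal/mol, is lower than that on the substituted carbon at carbon path, 9.0 kcal/mol. The blind forecast of 2.0 kcal/mol for the gap by which the substituted carbon at sulfur path would lie below the other, both barriers taken in electronic energy above the separated molecules at ωB97M-V/def2-TZVP//B3LYP-D3(BJ)/def2-SVP in the gas phase, came out 0.4 kcal/mol too large, which counts as a hit.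

Now go to the two transition states. The bond orders are of Wiberg's kind, in the IAO basis, at B3LYP-D3(BJ)/def2-SVP. How far have the new bonds come on the substituted carbon at carbon path? C3-C1 stands at 30% of its change in bond order at the transition state of the substituted carbon at carbon path, and S2-C5 stands at 31% of its change in bond order. Compare the two directly: at the transition state of the substituted carbon at carbon path, S2-C5 and C3-C1 are about equally far along. Now turn to the substituted carbon at sulfur path, where C3-C5 and S2-C1 are the new bonds. C3-C5 stands at 31% of its change in bond order at the transition state of the substituted carbon at sulfur path, and S2-C1 stands at 27% of its change in bond order.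

With both saddle points in view, set the two paths against each other. The substituted carbon at sulfur path is favoured over the substituted carbon at carbon path, of the paths computed, and the barrier in electronic energy above the separated molecules at ωB97M-V/def2-TZVP//B3LYP-D3(BJ)/def2-SVP in the gas phase of the substituted carbon at sulfur path lies 1.6 kcal/mol below that of the substituted carbon at carbon path.

What separates the two structures? Begin with the average progress of the forming bonds: the mean share of their change in bond order that the two forming bonds have made at the transition state of the substituted carbon at carbon path, 31%, and that at the transition state of the substituted carbon at sulfur path, 29%, are about the same. A second measure to put beside it is the synchronicity: the synchronicity at the transition state of the substituted carbon at carbon path, 1.00, is larger than that at the transition state of the substituted carbon at sulfur path, 0.93. And where on each path do these saddle points stand? The transition state is early in both paths.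

What about the far end of each path, the two products? The reaction energy in electronic energy between the separate, relaxed molecules of the two sides at ωB97M-V/def2-TZVP//B3LYP-D3(BJ)/def2-SVP in the gas phase on the substituted carbon at carbon path, -49.7 kcal/mol, is higher than that on the substituted carbon at sulfur path, -51.7 kcal/mol. One last pair of barriers belongs beside the first pair, and you can compare them for yourself: the barrier in electronic energy above the separated molecules at B3LYP-D3(BJ)/def2-SVP in the gas phase on the substituted carbon at carbon path, 3.8 kcal/mol, is higher than that on the substituted carbon at sulfur path, 1.7 kcal/mol.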